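`CC[C:4]1=[CH:7][C@@H:5](C)[C:3](=[O:6])[CH2:8]1`

A: Two bonds have to break, C5-C3 and C8-C3, and they are the two that hold C3 in the ring: `CC[C:4]1=[CH:7][C@@H:5](C)[C:3](=[O:6])[CH2:8]1>>CC[C:4](/[CH:7]=[CH:5]\C)=[CH2:8].[C-:3]#[O+:6]`.

B: And the bonds that stay? Which of them change their order?

A: C5-C7 rises to a double bond. C4-C8 rises to a double bond. C7-C4 drops to a single bond. C3-O6 is drawn double in the ketone and triple in carbon monoxide, where C3 carries the negative formal charge and O6 the positive one.

B: Walk me round the reactant ring.

A: The ring has five atoms. In order they are C3, C5, C7, C4 and C8. C3 is the carbonyl carbon, C5 carries the methyl group and is a stereocentre, C4 carries the ethyl group, and C8 is the ring methylene. Once C3 has lost both ring neighbours, O6 is its only partner, and C8, C4, C7 and C5 remain as an open chain of four carbons. The new double bond between C7 and C5 is drawn cis, with C4 and the methyl group on the same side.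

B: What class of step is that?

A: As drawn, from left to right, this step is a cheletropic loss of carbon monoxide from a cyclic ketone to a diene.

B: Then these are the open questions. Where on the path does the transition state lie? How high is the barrier? Do C5-C3 and C8-C3 change together or one after the other? Does the path pass through an intermediate?

A: We need two conventions for the answers. Barriers are counted from the minimum at the reactant end of the path; unless something else is named they are given in electronic energy, in the gas phase, at B3LYP-D3(BJ)/def2-SVP. The bond orders are of Wiberg's kind, in the IAO basis.

B: Take a point near the start of the stretch. Where do the atoms around C3 stand?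

A: Look at the carbonyl carbon and its two ring neighbours. 4% into the stretch of the path in which the bonds change, the electronic energy at B3LYP-D3(BJ)/def2-SVP in the gas phase stands at 18.7 kcal/mol above the minimum at the reactant end of the path; C5-C3 is 1.62 Å long (bond order 0.89), C8-C3 is 1.64 Å long (0.89).

B: Now go to the top of the path. Where is the transition state?

A: The transition state comes at 54% of the stretch of the path in which the bonds change. In addition, judged by how far the bond changes have come, the transition state is late.

B: And its height?

A: The climb comes out as a barrier of 56.9 kcal/mol in electronic energy above the minimum at the reactant end of the path at B3LYP-D3(BJ)/def2-SVP in the gas phase. Beside it stands a barrier of 60.2 kcal/mol in electronic energy above the minimum at the reactant end of the path at ωB97M-V/def2-TZVP//B3LYP-D3(BJ)/def2-SVP in the gas phase.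

B: Do C5-C3 and C8-C3 change together or one after the other?

A: C5-C3 reaches half of its change at 49% of the stretch of the path in which the bonds change. C8-C3 reaches half of its change at 46% of that stretch.

B: Is there an intermediate anywhere on the way?

A: The path runs in one stage.

B: Then look beyond the transition state. What is there to see at C3?

A: Keep your eye on the same two contacts, from C3 to C5 and from C3 to C8. 74% into the stretch of the path in which the bonds change, the electronic energy at B3LYP-D3(BJ)/def2-SVP in the gas phase stands at 51.9 kcal/mol above the minimum at the reactant end of the path; C5-C3 is 2.33 Å long (bond order 0.17), C8-C3 is 2.40 Å long (0.17). The point at 74% of that stretch is not the path's end: its energy stands 23.0 kcal/mol above the minimum at the product end of the path. The step comes with a reaction energy of 28.9 kcal/mol in electronic energy between the minima at the two ends of the path at B3LYP-D3(BJ)/def2-SVP in the gas phase.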